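Reading the drawing, `C=C/[CH:1]=[N+:6](\C)[CH2-:7].CO[CH:9]=[CH2:3]>>C=C[C@H:1]1[N:6](C)[CH2:7][C@H:9](OC)[CH2:3]1`, for what sits at the reacting atoms: C1 carries a vinyl group and one hydrogen, N6 a methyl group, and C9 a methoxy group and one hydrogen, while C7 and C3 are methylene ends. The step drawn here, read from left to right, is a 1,3-dipolar cycloaddition of an azomethine ylide to an alkene. Left-hand molecule: the azomethine ylide, a chain of C1, N6 and C7, with a double bond between C1 and N6, a formal plus charge on N6 and a formal minus charge on C7. Right-hand molecule: methyl vinyl ether, its double bond joining C9 and C3. Two bonds form: C1-C3, which joins the alkene's methylene end to the vinyl-bearing carbon, and C7-C9, which joins the ylide's methylene end to the methoxy-bearing carbon. C1-N6 drops to a single bond, and C3-C9 drops to a single bond. The product is neutral, with a tertiary amine nitrogen at N6. Its ring has five members: N6 and four carbons. C1 and C9 are drawn as stereocentres. At the saddle point the reacting atoms form a ring of five atoms, exo with methoxy as the reference group. Every barrier here is an electronic energy at B3LYP-D3(BJ)/def2-SVP; each barrier stands above the separated molecules; no structure was relaxed in a solvent model: each such model acts on the gas-phase geometries as they are. This step has a barrier of 2.4 kcal/mol in the gas phase and one of 3.5 kcal/mol in a conductor-like polarizable continuum model of toluene; the shift with the change of medium is +1.1 kcal/mol. Taking the 112 counted steps of the class together, eight of ten shifts lie from +1.0 kcal/mol to +1.9 kcal/mol, around a median of +1.3 kcal/mol; this step, itself counted, lies within that span. For a further step that belongs to this class, the estimate of the barrier in the conductor-like model of toluene is the value in the gas phase plus 1.3 kcal/mol; the margin that goes with the estimate is 0.6 kcal/mol, the span's greatest distance from the median; such a margin leaves the continuum model's own error aside. This step's barrier by the rule is 2.4 kcal/mol plus 1.3 kcal/mol, which is 3.7 kcal/mol; the barrier computed in the conductor-like model of toluene is 3.5 kcal/mol; the two lie 0.2 kcal/mol apart, inside the margin; the barrier in the gas phase, left as it is, lies 1.1 kcal/mol from the value computed in the conductor-like model of toluene.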